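`[CH:9]#[N+:1][CH2-:3].CS[CH:2]=[CH2:5]`

C9-C2 and C3-C5 are the two bonds that have to be made; both form in this step, and C2-C5 drops to a single bond. The drawn structures mark no bond as broken. Written in full, the reaction is `[CH:9]#[N+:1][CH2-:3].CS[CH:2]=[CH2:5]>>CS[C@H:2]1[CH:9]=[N:1][CH2:3][CH2:5]1`.

One partner is `[CH:9]#[N+:1][CH2-:3]`, a chain of three heavy atoms. Its end atom C9 carries one hydrogen and is joined to N1 by a triple bond as drawn. N1 holds a formal positive charge and carries no hydrogen. C3, at the other end of the chain, is a methylene carbon with a formal negative charge, attached to N1 by a single bond. Hydrogen is the only substituent on C9 and on C3.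

The other partner is `CS[CH:2]=[CH2:5]`, methyl vinyl sulfide. C2 and C5 are joined by a double bond. C2 carries one hydrogen and the sulfur atom, and that sulfur bears a methyl group. C5 is a methylene end with two hydrogens. The methylthio group is the one group other than hydrogen on this pair of carbons.

The product is `CS[C@H:2]1[CH:9]=[N:1][CH2:3][CH2:5]1`. It is a five-membered ring with one nitrogen atom. Going round the ring from the nitrogen, the atoms are N1, C9, C2, C5 and C3. N1 and C9 are joined by a double bond in this ring, and C9 still carries its hydrogen. C3 and C5 are neighbouring methylene groups, with C3 attached to the nitrogen. The methylthio group stays on C2, which now lies between C9 and C5 and is a stereocentre, drawn with one configuration. The drawn product carries no formal charges.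

A card of this reaction's class is counted over 36 reactions that we have computed ourselves, each with a path that joins its two ends; each is, as drawn, a 1,3-dipolar cycloaddition of a nitrile ylide to an alkene; all of them are computed here along the path that bonds the substituted carbon of the alkene to the nitrile carbon of the dipole, and pair a nitrile ylide with a 1,1-disubstituted alkene or a monosubstituted alkene. At ωB97M-V/def2-TZVP//B3LYP-D3(BJ)/def2-SVP in the gas phase, all energies are electronic; a barrier counts from the separated molecules. From 0.2 kcal/mol to 10.2 kcal/mol run the middle eight tenths of the card's barriers; the median of all is 4.7 kcal/mol. Tried on its own members, each left out in turn, the median of the others misses the calculated barrier by 3.7 kcal/mol on the mean; 22% of these estimates lie within two kcal/mol. For this reaction the estimate, the median of the other members, is 4.6 kcal/mol. Calculated, the barrier is 9.9 kcal/mol. That lies inside the span of the card's middle eight tenths. The estimate missed by 5.3 kcal/mol, too low; that is larger than the card's mean error of 3.7 kcal/mol. At the saddle point, for C9-C2 the card's middle eight tenths run from 2.39 Å to 2.56 Å, the card's estimate is 2.48 Å, the calculated length 2.40 Å; for C3-C5 the card's middle eight tenths run from 2.36 Å to 2.51 Å, the card's estimate is 2.44 Å, the calculated length 2.44 Å. As judged by how far its bonds have changed, the saddle point is early.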